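Question: for the reaction `C[C:5](C)=[CH:9][C:3](N)=[C:7](N)N>>C[C:5]1(C)[CH:9]=[C:3](N)[C:7]1(N)N`, how high is the barrier and where along the path does the saddle point lie?

Answer. The forecaster thought of an electrocyclic ring closure, with the open diene joining its two ends. The chain as drawn runs C5, C9, C3, C7. C5 bears two methyl groups, C3 one amino group and C7 two amino groups. Reading the two sides of the arrow, C7-C5 forms and closes a four-membered ring, C3-C9 rises to a double bond, and C7-C3 and C5-C9 each drop to a single bond.

The forecaster pictured the new sigma bond forming at the expense of one of the two pi bonds. The forecaster reasoned that the ring would be the less stable isomer and that closing would therefore run uphill. The barrier for closing should exceed the barrier for the reverse opening. The amino groups on C7 and C3 should push electron density into the diene. Their lone pairs should also ease the twisted, partly broken saddle structure, and that should lower the barrier relative to an unsubstituted diene. The forecaster argued that the methyl groups on C5 and the substituted C7 end would make the open form pay a price in the arrangement needed for closure. Closing should win some of that price back, which should trim the barrier again. Even so, the closure should stay uphill. The forecaster concluded that an uphill closure would place the transition state late. The C7-C5 distance at that point should already lie closer to the ring than to the open diene.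

The calculation takes over from here, and what follows is electronic energy at ωB97M-V/def2-TZVP on geometries from B3LYP-D3(BJ)/def2-SVP in the gas phase wherever nothing else is named, with each barrier counted from the minimum at the reactant end of the path. It locates a saddle structure with a single imaginary frequency of 328i cm-1, and the path has a single stage.

How high is the climb from the open diene? Keeping the structures of the saddle point and of the minima on both sides as B3LYP-D3(BJ)/def2-SVP gave them, the barrier in electronic energy above the minimum at the reactant end of the path in the gas phase is 42.7 kcal/mol at B3LYP-D3(BJ)/def2-SVP, 45.9 kcal/mol at M06-2X/def2-TZVP and 44.6 kcal/mol at ωB97M-V/def2-TZVP. The blind forecast of 37.0 kcal/mol for the barrier in electronic energy above the minimum at the reactant end of the path at ωB97M-V/def2-TZVP//B3LYP-D3(BJ)/def2-SVP in the gas phase lies 7.6 kcal/mol under the calculated value. The closure as a whole comes with a 10.4 kcal/mol reaction energy in electronic energy between the minima at the two ends of the path at ωB97M-V/def2-TZVP//B3LYP-D3(BJ)/def2-SVP in the gas phase.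

Turning to the geometry of the saddle, the optimised structure has C7-C5 measuring 2.25 Å at the transition state. The forecast of 2.15 Å for C7-C5 is 0.10 Å shorter than the calculated value and counts as a hit. The closed ring has C7-C5 measuring 1.61 Å at the product end of the path.

For the electrons of the chain, the bond orders are of Wiberg's kind, in the IAO basis and the charges are IAO charges, at B3LYP-D3(BJ)/def2-SVP. What do the charges on the two closing ends do? The end with the two amino groups shows a charge of 0.22 e on C7 at the reactant end of the path, then a charge of 0.20 e on C7 at the transition state. The end with the two methyl groups shows a charge of 0.00 e on C5 at the reactant end of the path, then a charge of -0.01 e on C5 at the transition state.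

How far have the changing bonds moved at the saddle? The ring-closing contact carries C7-C5 with a bond order of 0.41, and C7-C5 stands at 43% of its change in bond order. Along the chain stand C7-C3 with a bond order of 1.16, C3-C9 with a bond order of 1.52 and C5-C9 with a bond order of 1.27. On the position along the path, the blind forecast that the transition state would be late does not hold: the transition state is central.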